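What comes to mind first on seeing `CC(=O)/[CH:9]=[N+:3](\C)[CH2-:8].COC(=O)[CH:1]=[CH2:2]>>COC(=O)[C@H:1]1[CH2:8][N:3](C)[C@@H:9](C(C)=O)[CH2:2]1`? The forecaster thought of the drawn charges: negative on C8 and positive on N3. The step drawn here, read from left to right, is a 1,3-dipolar cycloaddition of an azomethine ylide to an alkene. Partner A is `[CH2-:8]/[N+:3](C)=[CH:9]/C(C)=O`, which bears N3, C8 and C9, and partner B is `[CH2:2]=[CH:1]C(=O)OC`, which bears C1 and C2.

What can be read off without any number? C9 bears the acetyl group, and C8 is a bare methylene end. C1 bears the ester group, and C2 is the terminal carbon of the alkene. The new bonds are C9-C2 and C8-C1. The drawn product holds a five-membered ring.

What would someone make of this drawing alone? The forecaster reasoned that the acetyl group should spread the negative charge at C9 and that C8 should be the stronger nucleophile. It expected the ester group to pull electron density out of C2 and to leave C1 the less electrophilic position. The forecaster judged the pairing of C8 with C1 and of C9 with C2 to be less well matched than the alternative, which should raise the barrier somewhat. It thought that the bare methylene should still push C8-C1 along faster, and that the acetyl-bearing carbon should hold C9-C2 back. The forecaster concluded that C8-C1 should be the shorter distance at the saddle point, and that C9-C2 should be the longer one. It judged this ring closure easy. The forecaster concluded that the saddle point should be early, with both forming bonds still long. It guessed a figure for the barrier and a figure for each distance.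

Those are expectations, and each one needs checking. Is there a single saddle point between the partners and the ring, or a stop on the way? The path runs in one stage, and its saddle point has a single imaginary frequency of 290i cm-1.

How long is the first of the new bonds there? The optimised structure has a C9-C2 distance of 2.26 Å at the transition state. The forecast of 2.45 Å for C9-C2 is 0.19 Å longer than the calculated value. And the other new bond? In the calculation the saddle point shows a C8-C1 distance of 2.44 Å. The forecast of 2.20 Å for C8-C1 is 0.24 Å shorter than the calculated value. A distance means something only against the finished bond, so what does the product end hold? There the ring shows a C9-C2 distance of 1.56 Å at the product end of the path and a C8-C1 distance of 1.57 Å.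

Distances alone say nothing of cost. How much energy does reaching this geometry take? What follows is electronic energy at ωB97M-V/def2-TZVP on geometries from B3LYP-D3(BJ)/def2-SVP in the gas phase, with each barrier counted from the separated molecules, wherever nothing else is named. Each partner has to be brought into its saddle-point shape, and the price of that is the next thing to ask about. The electronic distortion energy of partner A at B3LYP-D3(BJ)/def2-SVP in the gas phase, 8.7 kcal/mol, is larger than that of partner B, 5.6 kcal/mol. What comes back from the contact between them? The calculation answers with an electronic interaction energy of -21.3 kcal/mol between the two distorted partners at the transition state at B3LYP-D3(BJ)/def2-SVP in the gas phase. And the whole step, from the separated molecules to the ring? Its balance stands at a -60.3 kcal/mol reaction energy between the separate, relaxed molecules of the two sides, in electronic energy at ωB97M-V/def2-TZVP//B3LYP-D3(BJ)/def2-SVP in the gas phase.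

Where, then, does the saddle point lie on this energy scale? Two starting points can be asked about. Measured one way, the answer is a 3.7 kcal/mol barrier above the complex of the two partners, in electronic energy at ωB97M-V/def2-TZVP//B3LYP-D3(BJ)/def2-SVP in the gas phase. Measured the other way, it is a -3.3 kcal/mol barrier above the separated molecules, in electronic energy at ωB97M-V/def2-TZVP//B3LYP-D3(BJ)/def2-SVP in the gas phase. The blind forecast of 12.0 kcal/mol for the barrier in electronic energy above the separated molecules at ωB97M-V/def2-TZVP//B3LYP-D3(BJ)/def2-SVP in the gas phase lies 15.3 kcal/mol over the calculated value. The separated molecules first bind to a complex that lies 7.0 kcal/mol below them; the saddle point lies above that complex and below the separated molecules: hence the minus sign.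

An energy says nothing yet of which partner gives and which takes. Where do the frontier orbitals stand? Partner A has the HOMO of partner A at -5.2 eV at B3LYP-D3(BJ)/def2-SVP and the LUMO of partner A at -1.5 eV at B3LYP-D3(BJ)/def2-SVP. Partner B has the HOMO of partner B at -7.6 eV at B3LYP-D3(BJ)/def2-SVP and the LUMO of partner B at -1.4 eV at B3LYP-D3(BJ)/def2-SVP. The gap from the HOMO of partner B to the LUMO of partner A at B3LYP-D3(BJ)/def2-SVP, 6.1 eV, is larger than the gap from the HOMO of partner A to the LUMO of partner B at B3LYP-D3(BJ)/def2-SVP, 3.8 eV. Does charge pass between the partners by the saddle point? Charges are IAO charges and bond orders are Wiberg bond orders in the IAO basis, at B3LYP-D3(BJ)/def2-SVP. Partner A has given up 0.21 e of charge at the transition state, and partner B has taken up 0.21 e of charge at the transition state.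

One question remains: how far have the bonds changed? The new bonds carry a C9-C2 bond order of 0.34 at the transition state and a C8-C1 bond order of 0.24. Within the partners the calculation shows a C2-C1 bond order of 1.53 and a C8-N3 bond order of 1.43. What share of the way does that make? C9-C2 has covered 30% of the way to its product bond order, and C8-C1 has covered 21% of the way to its product bond order. The two forming bonds have made 26% of their change in bond order on average. The remaining measure of balance between the two bonds is a synchronicity of 0.83 at the transition state. The blind forecast that the transition state would be early holds: the saddle point is early.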